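I look at the groups around the reacting atoms in `CS[C:5](=[S:8])[O:7][c:4]1ccccc1-c1cccc(Cl)c1>>CS[C:5]([S:8][c:4]1ccccc1-c1cccc(Cl)c1)=[O:7]`. C5 carries three neighbours on the left: a methylthio group, the doubly bonded S8 and the singly bonded O7. O7 links C5 to C4, a carbon of a benzene ring. The ring carbon next to C4 bears a second benzene ring, and that ring carries a chlorine. On the right, S8 sits on C4 and O7 is the doubly bonded atom on C5. The methylthio group stays on C5 on both sides.

I read off the changes. C4-O7 breaks and C4-S8 forms. O7-C5 rises to a double bond and C5-S8 drops to a single bond. The step drawn here, read from left to right, is a 1,3 shift of an aryl group from oxygen to sulfur in O-aryl thiono compounds.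

Now my questions. How high is the saddle point between these two structures? How far does that number move when I change the kind of energy? How far does it move when I keep the geometries and change the level? Where does the step end?

I fix the convention before any energy: the setting, unless another is named: electronic energy, ωB97M-V/def2-TZVP//B3LYP-D3(BJ)/def2-SVP, the gas phase, with a barrier measured from the reactant at its lowest located minimum. For this saddle point the calculation gives a barrier that comes to 42.4 kcal/mol above the reactant at its lowest located minimum, in electronic energy at ωB97M-V/def2-TZVP//B3LYP-D3(BJ)/def2-SVP in the gas phase.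

I go through the kinds of energy one at a time. With zero-point energy included, I get a barrier that comes to 40.8 kcal/mol above the reactant at its lowest located minimum, in electronic energy with zero-point energy at ωB97M-V/def2-TZVP//B3LYP-D3(BJ)/def2-SVP in the gas phase. Enthalpy comes next, with a barrier that comes to 40.7 kcal/mol above the reactant at its lowest located minimum, in enthalpy at ωB97M-V/def2-TZVP//B3LYP-D3(BJ)/def2-SVP in the gas phase. The harmonic free energy shows a barrier that comes to 41.1 kcal/mol above the reactant at its lowest located minimum, in free energy (harmonic, 1 atm) at ωB97M-V/def2-TZVP//B3LYP-D3(BJ)/def2-SVP in the gas phase.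

The low modes need a word. The treatment after Grimme gives each vibration an entropy between that of a harmonic oscillator and that of a free rotor, closer to the rotor the softer the vibration, while zero-point energy and enthalpy stay harmonic. That treatment brings a barrier that comes to 40.9 kcal/mol above the reactant at its lowest located minimum, in free energy (low modes after Grimme, 1 atm) at ωB97M-V/def2-TZVP//B3LYP-D3(BJ)/def2-SVP in the gas phase.

I move to the other standard state. The harmonic treatment there shows a barrier that comes to 41.1 kcal/mol above the reactant at its lowest located minimum, in free energy (harmonic, 1 M) at ωB97M-V/def2-TZVP//B3LYP-D3(BJ)/def2-SVP in the gas phase. The treatment after Grimme there shows a barrier that comes to 40.9 kcal/mol above the reactant at its lowest located minimum, in free energy (low modes after Grimme, 1 M) at ωB97M-V/def2-TZVP//B3LYP-D3(BJ)/def2-SVP in the gas phase.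

Now I keep the structures and change the level. With the saddle point and the minima on both sides kept as optimised at B3LYP-D3(BJ)/def2-SVP, the barrier in electronic energy above the reactant at its lowest located minimum in the gas phase comes to 40.6 kcal/mol at B3LYP-D3(BJ)/def2-SVP, 45.1 kcal/mol at M06-2X/def2-TZVP, 41.6 kcal/mol at PBE0-D3(BJ)/def2-SVP, 42.9 kcal/mol at ωB97X-D/def2-TZVP and 42.4 kcal/mol at ωB97M-V/def2-TZVP. I set two of these against the geometry's own level. Going from B3LYP-D3(BJ)/def2-SVP to M06-2X/def2-TZVP//B3LYP-D3(BJ)/def2-SVP, in electronic energy in the gas phase, raises the barrier, counted from the reactant at its lowest located minimum, by 4.5 kcal/mol. Going from B3LYP-D3(BJ)/def2-SVP to ωB97X-D/def2-TZVP//B3LYP-D3(BJ)/def2-SVP, in electronic energy in the gas phase, raises the barrier, counted from the reactant at its lowest located minimum, by 2.3 kcal/mol.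

That leaves the end of the path. The step has a reaction energy of -13.3 kcal/mol between the minima at the two ends of the path, in electronic energy at ωB97M-V/def2-TZVP//B3LYP-D3(BJ)/def2-SVP in the gas phase. The same path shows a reaction energy of -12.0 kcal/mol between the minima at the two ends of the path, in electronic energy at B3LYP-D3(BJ)/def2-SVP in the gas phase.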